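`C=C/[CH:7]=[N+:3](/C)[CH2-:4].OC[C:2]#[CH:9]`

Ring of atoms where the bonds change, for my notes: at the transition state it has five atoms, C7, N3 and C4 from one molecule and C2 and C9 from the other. The reaction as drawn: `C=C/[CH:7]=[N+:3](/C)[CH2-:4].OC[C:2]#[CH:9]>>C=C[C@H:7]1[N:3](C)[CH2:4][CH:9]=[C:2]1CO`

One molecule is a chain of C7, N3 and C4 carrying formal charges. N3 has the formal plus charge, a methyl group and a double bond to C7. C4 is a methylene end with the formal minus charge. C7 bears one hydrogen and a vinyl group. The other molecule is propargyl alcohol: C2 bears the hydroxymethyl group, C9 is the terminal carbon with its hydrogen, and a triple bond joins them.

Two bonds form in the same step, C7-C2 and C4-C9, and no bond breaks as drawn. C7-N3 drops to a single bond and C2-C9 drops to a double bond.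

The product has a new five-membered ring and no formal charges. N3 is now a neutral tertiary amine nitrogen and C4 a ring methylene. C7 is a stereocentre with its hydrogen and vinyl group, and C2 and C9 are alkene carbons.

We have computed 33 reactions of this reaction's class ourselves and counted them into a card (a summary in numbers, counted over reactions of one class); as drawn, each of them is a 1,3-dipolar cycloaddition of an azomethine ylide to an alkyne; without exception they pair an azomethine ylide with a terminal alkyne; of each the card counts the path that bonds the substituted carbon of the alkyne to the substituted carbon end of the dipole and takes the dipole in the form with the group on its substituted carbon end trans to its N-methyl group; each holds 8 to 11 non-hydrogen atoms in all. The level is ωB97M-V/def2-TZVP//B3LYP-D3(BJ)/def2-SVP in the gas phase, the energies are electronic, and a barrier counts from the separated molecules. 1.0 kcal/mol is the card's median barrier, and -1.0 kcal/mol to 3.8 kcal/mol holds eight of ten of its barriers. On its own members, one left out at a time, the card's estimate errs by 1.9 kcal/mol on the mean and stays within two kcal/mol for 58% of them. For this reaction, left out of the count, the card says 1.1 kcal/mol. The calculation on this reaction itself puts the barrier at -0.9 kcal/mol. The minus sign means that the saddle point lies below the separated molecules, which first bind to a complex. Among the card's barriers this one lies at the lower edge of the span that holds eight of ten, within 0.1 kcal/mol of that end. At 2.0 kcal/mol too high, the estimate's miss is about as large as the card's mean error of 1.9 kcal/mol. The card tells the two forming bonds by their length: in each of its reactions the shorter one and the longer one; at the saddle point, eight of ten of the card's reactions show the shorter forming bond (C4-C9 here) at 2.29 Å to 2.53 Å; estimate 2.44 Å, calculation 2.34 Å; eight of ten of the card's reactions show the longer forming bond (C7-C2 here) at 2.52 Å to 2.72 Å; estimate 2.60 Å, calculation 2.64 Å.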